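Notes to self on what "the barrier" of this cycloaddition means. Start from the drawing: `O=[N+]([O-])/[CH:9]=[CH:7]/[CH:2]=[CH2:6].NC(=O)[CH:1]=[CH2:4]>>NC(=O)[C@@H:1]1[C@H:9]([N+](=O)[O-])[CH:7]=[CH:2][CH2:6][CH2:4]1`. The four-carbon partner `[CH2:6]=[CH:2]/[CH:7]=[CH:9]/[N+](=O)[O-]` runs C9, C7, C2, C6, with a nitro group on C9 and a plain methylene end at C6. The two-carbon partner `[CH2:4]=[CH:1]C(N)=O` has the primary amide group on C1, and C4 is its methylene end. Two new bonds are needed: C6-C4 forms and C9-C1 forms. C6-C2, C7-C9 and C4-C1 each drop to a single bond, while C2-C7 rises to a double bond. The product `NC(=O)[C@H]1CCC=C[C@H]1[N+](=O)[O-]` is a six-membered carbon ring with the nitro and amide groups on neighbouring carbons. At the transition state the reacting atoms form a ring of six atoms, endo, with the four-carbon partner s-cis.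

What would one say with no numbers at hand? The forecaster reasoned that both partners carry a group that pulls electrons away. It thought that neither side could therefore donate well into the other, so the climb should be harder than with a plain diene. The forecaster argued that joining the nitro-bearing carbon to the amide-bearing carbon was the electronically worse orientation, which should push the climb up again. For the energy of the whole step, the forecaster expected a clear release from trading two pi bonds for two sigma bonds. It thought that some of this release would be given back, since nitro and amide groups would both give up conjugation.

Now the convention for everything below: energies are given in electronic energy at ωB97M-V/def2-TZVP//B3LYP-D3(BJ)/def2-SVP in the gas phase, unless something else is named, and a barrier is counted from the separated molecules. In that setting the saddle point has a barrier in electronic energy above the separated molecules at ωB97M-V/def2-TZVP//B3LYP-D3(BJ)/def2-SVP in the gas phase that comes to 13.7 kcal/mol. On the height of the climb: the blind forecast of 23.5 kcal/mol for the barrier in electronic energy above the separated molecules at ωB97M-V/def2-TZVP//B3LYP-D3(BJ)/def2-SVP in the gas phase came out 9.8 kcal/mol too high. The two sides of the step are separated by a reaction energy of -48.0 kcal/mol in electronic energy between the separate, relaxed molecules of the two sides at ωB97M-V/def2-TZVP//B3LYP-D3(BJ)/def2-SVP in the gas phase. The blind forecast of -34.0 kcal/mol for the reaction energy in electronic energy between the separate, relaxed molecules of the two sides at ωB97M-V/def2-TZVP//B3LYP-D3(BJ)/def2-SVP in the gas phase came out 14.0 kcal/mol too high.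

Next question for these notes: what do other methods make of the same structures? Side by side, the barrier in electronic energy above the separated molecules in the gas phase, always with the saddle point and the minima on both sides as optimised at B3LYP-D3(BJ)/def2-SVP, comes to 5.6 kcal/mol at B3LYP-D3(BJ)/def2-SVP, 5.6 kcal/mol at B3LYP-D3(BJ)/6-31G(d), 7.8 kcal/mol at M06-2X/6-31G(d), 12.1 kcal/mol at M06-2X/def2-TZVP and 13.7 kcal/mol at ωB97M-V/def2-TZVP. Then the shifts, one at a time. To begin, set against B3LYP-D3(BJ)/def2-SVP, B3LYP-D3(BJ)/6-31G(d)//B3LYP-D3(BJ)/def2-SVP moves the barrier, counted from the separated molecules, by 0.1 kcal/mol, which counts as about the same, both in electronic energy in the gas phase. Next, set against B3LYP-D3(BJ)/def2-SVP, M06-2X/6-31G(d)//B3LYP-D3(BJ)/def2-SVP raises the barrier, counted from the separated molecules, by 2.2 kcal/mol, both in electronic energy in the gas phase. Third, set against B3LYP-D3(BJ)/def2-SVP, M06-2X/def2-TZVP//B3LYP-D3(BJ)/def2-SVP raises the barrier, counted from the separated molecules, by 6.5 kcal/mol, both in electronic energy in the gas phase.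

Solvent models come at the end of the notes. For toluene, going from the gas phase to a conductor-like polarizable continuum model of toluene at B3LYP-D3(BJ)/def2-SVP, in electronic energy, raises the barrier, counted from the separated molecules, by 1.8 kcal/mol, and going from the gas phase to the SMD (solvation model based on density) continuum model of toluene at B3LYP-D3(BJ)/def2-SVP, in electronic energy, raises the barrier, counted from the separated molecules, by 1.7 kcal/mol. For acetonitrile, going from the gas phase to a conductor-like polarizable continuum model of acetonitrile at B3LYP-D3(BJ)/def2-SVP, in electronic energy, raises the barrier, counted from the separated molecules, by 3.3 kcal/mol, and going from the gas phase to the SMD (solvation model based on density) continuum model of acetonitrile at B3LYP-D3(BJ)/def2-SVP, in electronic energy, raises the barrier, counted from the separated molecules, by 2.5 kcal/mol.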